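`CC(C)C/[CH:1]=[CH:6]/[CH2:3][SiH:2](C)C>>CC(C)C[C@H:1]([CH:6]=[CH2:3])[SiH:2](C)C` and `CO/[CH:1]=[CH:6]/[CH2:3][SiH:2](C)C>>CO[C@@H:1]([CH:6]=[CH2:3])[SiH:2](C)C`.

One class holds both reactions shown: taken from left to right as drawn, either one is a 1,3-silyl shift of an allylsilane.

The single change between the two structures is the group on C1: an isobutyl group in the isobutyl member, and a methoxy group, attached through its oxygen, in the methoxy member. The left-hand side of each reaction is an open-chain allylsilane, in which the dimethylsilyl group, through Si2, stands on the methylene carbon C3, C3 is singly bonded to C6, and C6 is doubly bonded to C1. The right-hand side is an isomer of it: Si2 stands on C1, and C3 is the methylene end of a terminal vinyl group attached at C6. The right-hand side has the Si2-C1 bond, which the left-hand side does not have, and the Si2-C3 bond is gone. C3-C6 rises to a double bond, and C6-C1 drops to a single bond. The changed group sits on C1 on both sides, directly on an atom whose bonds change. On the left-hand side C1 is an alkene carbon; on the right-hand side it is a stereocentre that carries that group, Si2, C6 and one hydrogen.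

Reactants and products keep the structures optimised at B3LYP-D3(BJ)/def2-SVP, at whichever level their energy is computed; gas phase and electronic energy are common to the four reaction energies; two reaction energies within 1.0 kcal/mol of each other are too close to call; otherwise the more negative one is named as the lower; for both members the reaction energy is taken between the reactant and the product, each at its lowest located minimum, right-hand side less left-hand side.

The reaction energies at B3LYP-D3(BJ)/def2-SVP are 3.2 kcal/mol (the isobutyl member) and 8.2 kcal/mol (the methoxy member): the isobutyl member is lower in reaction energy by 5.0 kcal/mol.

At B3LYP-D3(BJ)/def2-TZVP the isobutyl member shows a reaction energy of 3.1 kcal/mol, the methoxy member one of 7.8 kcal/mol: a difference of 4.7 kcal/mol, and the isobutyl member lies lower.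

Subtracting the isobutyl member's reaction energy from the methoxy member's gives the energy of a formal exchange: the methoxy member's reaction forwards, the isobutyl member's backwards.

The isobutyl member's reaction energy shifts by -0.1 kcal/mol between B3LYP-D3(BJ)/def2-SVP and B3LYP-D3(BJ)/def2-TZVP; the methoxy member's shifts by -0.4 kcal/mol; the difference was +5.0 kcal/mol and becomes +4.7 kcal/mol: a change of 0.3 kcal/mol.

For this class the count runs over 245 pairs, which draw on 186 reactions: by size, reaction energies shift by 0.5 kcal/mol in the median and differences change by 0.4 kcal/mol; eight in ten differences change by no more than 0.8 kcal/mol; of 137 pairs with a lower member at B3LYP-D3(BJ)/def2-SVP, that member is still the lower at B3LYP-D3(BJ)/def2-TZVP in 110, the other one in none, and the call is too close in 27; that count includes this pair.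

For one more pair from the class, estimate the difference at B3LYP-D3(BJ)/def2-TZVP by the one at B3LYP-D3(BJ)/def2-SVP; eight times out of ten the two lie within 0.8 kcal/mol; in 110 of the 137 ranked pairs the lower member stays the same; the 0.4 kcal/mol of a difference compares with 0.5 kcal/mol for a reaction energy on its own: the latter is larger, though not double; what is measured is the change of level, not the error of either level.

This pair's own difference changes by 0.3 kcal/mol between the two settings, within the rule's 0.8 kcal/mol; at B3LYP-D3(BJ)/def2-SVP as at B3LYP-D3(BJ)/def2-TZVP, the lower reaction energy belongs to the isobutyl member.

How often such an estimate holds was counted on some computed cases of the class; for further cases it may hold less often.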